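The bonds to make and break can be read off the drawing: `CC(=O)[N-:9][N+:8](C)=[CH2:1].C[C:6](C=O)=[CH2:7]>>CC(=O)[N:9]1[N:8](C)[CH2:1][C@@:6](C)(C=O)[CH2:7]1`. As drawn, from left to right, this step is a 1,3-dipolar cycloaddition of an azomethine imine to an alkene. Two new bonds form, C1-C6 and N9-C7. C1-N8, drawn double on the left, drops to a single bond, and C6-C7, also drawn double there, drops to a single bond. The left-hand molecule is the azomethine imine, a chain of three atoms: C1, N8 and N9. C1 is a methylene end with two hydrogens. N8 carries a methyl group and the formal positive charge, and a single bond joins it to N9. N9 carries the formal negative charge and an acetyl group. The other molecule is an aldehyde that also holds a carbon-carbon double bond. C7 is its methylene end, with two hydrogens, and C6 bears a methyl group and the formyl group. The product is a saturated five-membered ring with two nitrogens side by side. In the product, N8 and N9 carry no formal charge, and C6 is a stereocentre, drawn with one configuration. Each reaction energy is taken between the separate, relaxed molecules of the two sides; both levels are run on one set of geometries, from B3LYP-D3(BJ)/def2-SVP; the energies are electronic, in the gas phase. The reaction energy of this step is -41.3 kcal/mol at M06-2X/def2-TZVP, -44.1 kcal/mol at ωB97M-V/def2-TZVP; that is a shift of -2.8 kcal/mol. In this class, with 238 steps counted, the shift has its median at -2.9 kcal/mol; -3.4 kcal/mol to -2.3 kcal/mol holds eight of ten; among those counted, this step lies inside that span. With a further step of this class in hand, the estimate of the reaction energy at ωB97M-V/def2-TZVP is the value at M06-2X/def2-TZVP less 2.9 kcal/mol; 0.6 kcal/mol is the margin, as far as that span reaches from the median; that margin is on the change of level alone. For this step the rule yields -41.3 kcal/mol less 2.9 kcal/mol, that is -44.2 kcal/mol; the calculation at ωB97M-V/def2-TZVP has -44.1 kcal/mol; the difference, 0.1 kcal/mol, is inside the margin.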